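How hard is the step `C[N@@H+:9](c1ccc(Cl)cc1)[BH3-:3].O=[C:5]=[O:4]>>C[N:9](c1ccc(Cl)cc1)[BH2:3].O=[CH:5][OH:4]`, and what does its transition state look like?

At the first sight of these structures the forecaster thought that H3 on boron would leave as a hydride, while H9 on nitrogen would leave as a proton. Let us make sure we know what we are looking at. As drawn, from left to right, this step is a transfer of two hydrogens from an amine borane to carbon dioxide. Partner A is `[BH3-:3][N@@H+:9](C)c1ccc(Cl)cc1`, which bears B3, H3, H9 and N9, and partner B is `O=[C:5]=[O:4]`, which bears O4 and C5.

Now read the drawing slowly. In partner A, N9 carries H9, a methyl group and a ring with chlorine para to the nitrogen, and it is bonded to B3. B3 bears H3 and two further hydrogens. N9 is drawn with a positive formal charge and B3 with a negative one. In partner B, C5 has double bonds to O4 and to a second oxygen. On the right of the arrow, C5 holds the former H3 and O4 holds the former H9, and both N9 and B3 are drawn neutral. Two bonds must form, H9-O4 and H3-C5, and two must break, H9-N9 and B3-H3.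

The forecaster reasoned that the electron-poor carbon C5 would accept H3 and that the basic oxygen O4 would accept H9. The polarities should match well. The forecaster argued that carbon dioxide would still be a poor hydride acceptor because it would have to bend and lose its linear stabilization. It reasoned that both hydrogens would also have to move together in a cyclic arrangement. The forecaster concluded that these two demands would set the height of the barrier in spite of the good match.

For the shape of the saddle point, the forecaster reasoned that the oxygen would become basic only once electron density had arrived at the carbon. The hydride transfer should therefore lead, and the proton transfer should lag. B3-H3 would then be stretched appreciably, while H9-N9 would be lengthened only modestly. The forecaster pictured a transition state standing centrally between the complex and the products.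

Let us now see what the calculation says, one question at a time. Here the level is ωB97M-V/def2-TZVP//B3LYP-D3(BJ)/def2-SVP in the gas phase, energies are told in free energy (harmonic, 1 atm) and a barrier is measured from the complex of the two partners, save where something else is named. The path has a single stage, with a single imaginary frequency of 1115i cm-1 at the saddle point.

How high is that saddle? For its height the calculation gives a 28.1 kcal/mol barrier in free energy (harmonic, 1 atm) above the complex of the two partners at ωB97M-V/def2-TZVP//B3LYP-D3(BJ)/def2-SVP in the gas phase. The blind forecast of 28.0 kcal/mol for the barrier in free energy (harmonic, 1 atm) above the complex of the two partners at ωB97M-V/def2-TZVP//B3LYP-D3(BJ)/def2-SVP in the gas phase proved 0.1 kcal/mol too low, which counts as a hit. Next comes a reaction energy that comes to 3.1 kcal/mol in free energy (harmonic, 1 atm) between the minima at the two ends of the path at ωB97M-V/def2-TZVP//B3LYP-D3(BJ)/def2-SVP in the gas phase.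

What about the frontier orbitals of the two partners? One pairing brings together the HOMO of partner A at -7.0 eV at B3LYP-D3(BJ)/def2-SVP and the LUMO of partner B at 0.8 eV at B3LYP-D3(BJ)/def2-SVP. The opposite pairing brings together the HOMO of partner B at -10.2 eV at B3LYP-D3(BJ)/def2-SVP and the LUMO of partner A at -1.1 eV at B3LYP-D3(BJ)/def2-SVP. The gap from the HOMO of partner B to the LUMO of partner A at B3LYP-D3(BJ)/def2-SVP, 9.1 eV, is larger than the gap from the HOMO of partner A to the LUMO of partner B at B3LYP-D3(BJ)/def2-SVP, 7.8 eV.

Now take the bonds that break, beginning on the nitrogen. The optimised structures have an H9-N9 distance of 1.02 Å at the reactant end of the path and an H9-N9 distance of 1.24 Å at the transition state. The forecast of 1.20 Å for H9-N9 proved 0.04 Å too short, which counts as a hit. On the boron the same comparison gives a B3-H3 distance of 1.23 Å at the reactant end of the path and a B3-H3 distance of 1.53 Å at the transition state. The forecast of 1.40 Å for B3-H3 proved 0.13 Å too short.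

And the bonds that form? The saddle point has an H9-O4 distance of 1.25 Å and an H3-C5 distance of 1.24 Å. The far end of the path has an H9-O4 distance of 0.97 Å at the product end of the path and an H3-C5 distance of 1.12 Å.

How much charge has moved by the saddle point? The bond orders are of Wiberg's kind, in the IAO basis and the charges are IAO charges, at B3LYP-D3(BJ)/def2-SVP. Partner A has given up 0.37 e of charge at the transition state, and partner B has taken up 0.37 e of charge at the transition state. On boron the calculation has B3 with a charge of -0.35 e at the reactant end of the path and B3 with a charge of -0.08 e at the transition state.

Which motions make up the imaginary mode? Of the stretching of the four forming and breaking bonds in the imaginary mode, H9-O4 makes up 45%, and of the stretching of the four forming and breaking bonds in the imaginary mode, H9-N9 makes up 44%. In the same mode, of the stretching of the four forming and breaking bonds in the imaginary mode, H3-C5 makes up 6%, and of the stretching of the four forming and breaking bonds in the imaginary mode, B3-H3 makes up 5%.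

Last comes the look of the transition state as a whole. The bond order of H9-O4 at the transition state, 0.40, is smaller than that of H3-C5, 0.60, and the bond order of B3-H3 at the transition state, 0.33, is smaller than that of H9-N9, 0.46. Beside these stand C5-O4 with a bond order of 1.37 at the transition state and B3-N9 with a bond order of 0.94. Bond by bond, H9-O4 has made 48% of its change in bond order, and H9-N9 has made 48% of its change in bond order. On the other hydrogen, H3-C5 has made 66% of its change in bond order, and B3-H3 has made 67% of its change in bond order. On average the four forming and breaking bonds stand at 57% of their change in bond order. The blind forecast that the transition state would be central holds: the transition state is central.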